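What happens in this step, `C[Si:7](C)(C)[N:5]1C[C@H](C2CC2)[C:8]1=[O:6]>>C[Si:7](C)(C)[O:6][C:8]1=[N:5]C[C@@H]1C1CC1`, and how high is its barrier?

Shown only these structures, the forecaster pictured Si7 at the transition state as pentacoordinate, bridging N5 and O6. Look at what that picture starts from. In the reactant Si7 is bonded to N5, and C8 next to N5 carries O6 as a carbonyl oxygen. The ring holds four atoms: N5, a methylene carbon, the carbon with the cyclopropyl group, and C8. Reading the two drawings side by side, Si7-O6 forms and Si7-N5 breaks, C8-O6 drops to a single bond and N5-C8 rises to a double bond. The step drawn here, read from left to right, is a 1,3-shift of a silyl group from nitrogen to oxygen.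

Now follow the forecaster a little further. It reasoned that the geometry would force the silicon close to the carbonyl oxygen. The forecaster mistakenly reasoned that the nitrogen in this small ring would be pyramidal and poorly conjugated with the carbonyl, whereas in a monocyclic N-silyl β-lactam it is essentially planar and conjugated. On that mistaken premise, the bond from silicon to nitrogen should be weakened, and O6 should be somewhat less donating. From these points the forecaster judged how high the barrier should be. The forecaster expected Si7-N5 to be stretched beyond a normal single bond, and it expected Si7-O6 to be of similar length. The forecaster reasoned that Si7-O6 would be slightly the longer of the two, since that bond would still be forming. The forecaster assumed that nitrogen and oxygen would be donors of comparable ability. It concluded that the transition state would be central.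

Let us turn to what the calculation has for these bonds, taking them one at a time. The optimised structure has Si7-N5 at 1.78 Å at the reactant end of the path. Then comes Si7-N5 at 2.15 Å at the transition state, and the forecast of 2.05 Å for Si7-N5 was 0.10 Å too short, which counts as a hit. The bond to oxygen appears with Si7-O6 at 2.07 Å, and the forecast of 2.10 Å for Si7-O6 was 0.03 Å too long, which counts as a hit. The guess that Si7-O6 would be slightly the longer of the two did not hold, as it is the shorter at the transition state. The path closes with Si7-O6 at 1.73 Å at the product end of the path. The path runs in one stage. Along the path Si7-O6 and Si7-N5 change together.

You asked how high the climb is. What follows is electronic energy with zero-point energy at PBE0-D3(BJ)/def2-TZVP on geometries from B3LYP-D3(BJ)/def2-SVP in the gas phase wherever nothing else is named, with each barrier counted from the minimum at the reactant end of the path. Keeping the structures of the saddle point and of the minima on both sides as B3LYP-D3(BJ)/def2-SVP gave them, the barrier in electronic energy with zero-point energy above the minimum at the reactant end of the path in the gas phase is 38.2 kcal/mol at B3LYP-D3(BJ)/def2-SVP, 36.8 kcal/mol at B3LYP-D3(BJ)/6-31G(d), 38.0 kcal/mol at B3LYP-D3(BJ)/def2-TZVP, 34.3 kcal/mol at ωB97M-V/def2-TZVP and 36.0 kcal/mol at PBE0-D3(BJ)/def2-TZVP. The blind forecast of 28.0 kcal/mol for the barrier in electronic energy with zero-point energy above the minimum at the reactant end of the path at PBE0-D3(BJ)/def2-TZVP//B3LYP-D3(BJ)/def2-SVP in the gas phase was 8.0 kcal/mol too low. The step as a whole comes to a reaction energy of 10.6 kcal/mol in electronic energy with zero-point energy between the minima at the two ends of the path at PBE0-D3(BJ)/def2-TZVP//B3LYP-D3(BJ)/def2-SVP in the gas phase.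

A continuum medium is the next thing to try. Going from the gas phase to the SMD (solvation model based on density) continuum model of acetonitrile at B3LYP-D3(BJ)/def2-SVP, in electronic energy, raises the barrier, counted from the reactant at its lowest located minimum, by 1.3 kcal/mol. Going from the gas phase to the SMD (solvation model based on density) continuum model of toluene at B3LYP-D3(BJ)/def2-SVP, in electronic energy, moves the barrier, counted from the reactant at its lowest located minimum, by 0.9 kcal/mol, which counts as about the same.

That leaves the look of the transition state, and for it we need the electrons. The charges are IAO charges and the bond orders are of Wiberg's kind, in the IAO basis, at B3LYP-D3(BJ)/def2-SVP. The calculation has N5 with a charge of -0.46 e at the reactant end of the path and N5 with a charge of -0.41 e at the transition state. For the oxygen it has O6 with a charge of -0.47 e at the reactant end of the path and O6 with a charge of -0.51 e at the transition state. The migrating atom stands as Si7 with a charge of 1.20 e at the reactant end of the path and Si7 with a charge of 1.20 e at the transition state. The two bonds to silicon come out with a bond order of 0.37 for Si7-O6 and a bond order of 0.41 for Si7-N5. The two bonds around C8 come out with a bond order of 1.52 for N5-C8 and a bond order of 1.35 for C8-O6. Si7-O6 has made 54% of its change in bond order, and Si7-N5 has made 49% of its change in bond order. The two forming and breaking bonds have made 51% of their change in bond order on average, with a synchronicity of 0.95 at the transition state. The blind forecast that the transition state would be central holds: this is a central transition state.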